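Start with the groups on the reacting atoms in `C=C(/[CH:6]=[CH:8]\O)[NH:3]O>>C=C1[CH-:6][C@H:8](O)[N@H+:3]1O`. The bonds that change in this step: a carbon-nitrogen bond forms and a carbon-carbon double bond becomes a single bond; the members of its class, steps that start from one molecule, drawn from a public data set and recomputed here, share this pattern. In the steps of one class the same bonds change and the same ones share an atom; the members have at most 10 non-hydrogen atoms. The reactant is an open chain of four carbons, a diene with a methylene group at one end. The second carbon of that chain has no label; it carries N3 and is bonded to C6. N3 bears one hydrogen and a hydroxyl group. C6 bears one hydrogen and is double-bonded to C8, the other end of the chain. C8 bears one hydrogen and a hydroxyl group. Two carbons, the unlabelled one and C6, lie between N3 and C8. In the step, N3-C8 forms and C8-C6 drops to a single bond. The new bond closes a four-membered ring made of N3, C8, C6 and the unlabelled carbon, and the methylene double bond stands outside that ring. N3 now bears a formal positive charge beside its hydrogen and hydroxyl group. C6 bears a formal negative charge beside its hydrogen. C8 bears its hydrogen and hydroxyl group and the new bond to N3, and both C8 and N3 are stereocentres as drawn. Counted from the minimum at the reactant end of the path: electronic energies, gas phase, geometries from B3LYP-D3(BJ)/def2-SVP throughout. This step's barrier reads 64.8 kcal/mol at M06-2X/def2-TZVP and 63.2 kcal/mol at ωB97M-V/def2-TZVP, a move by -1.6 kcal/mol. For that change the class's median is -1.2 kcal/mol over 96 steps computed alike; eight of ten lie between -2.0 kcal/mol and 0.0 kcal/mol; this step lies inside that span. The barrier at ωB97M-V/def2-TZVP of a next step computed alike is estimated by its barrier at M06-2X/def2-TZVP with the class's median added, give or take 1.2 kcal/mol: in the class itself that held for eight of ten or more of the steps. Left as it stands, this step's 64.8 kcal/mol at M06-2X/def2-TZVP lies 1.6 kcal/mol from its barrier at ωB97M-V/def2-TZVP; the sum with the median, 63.6 kcal/mol, is 0.4 kcal/mol off, within the allowance. The 96 steps counted include this step.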